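Which bonds have to be made and broken, and between which labelled atoms, in `C[B:5](C)[O:6][C:4](C(F)F)=[CH2:7].[CH2:8]=[O:3]>>C[B:5](C)[O:3][CH2:8][CH2:7][C:4](C(F)F)=[O:6]`?

As drawn, from left to right, this step is an aldol addition of a boron enolate to an aldehyde over a ring of six in which boron passes from the enolate's oxygen to the aldehyde's.

Two bonds are new on the product side, C7-C8 and B5-O3, and O6-B5 is gone. C4-O6 rises to a double bond. C7-C4 drops to a single bond, and O3-C8 drops to a single bond as well.

What does the left side hold? One molecule is the boron enolate. Its boron, B5, carries two methyl groups and is bonded to O6; O6 is bonded to C4, and C4 is double-bonded to C7, a methylene end. C4 also bears a difluoromethyl group. The other molecule is formaldehyde, the aldehyde of the step, in which C8 carries two hydrogens and is double-bonded to O3.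

What does the right side hold? It holds a single open-chain molecule, a ketone with C4 as its carbonyl carbon and O6 as its carbonyl oxygen. Two methylene carbons, C7 and C8, link C4 to O3, and O3 is bonded to the dimethyl-substituted boron B5.

Reaction energies are differences between the separate, relaxed molecules of the two sides; both levels are run on one set of geometries, from B3LYP-D3(BJ)/def2-SVP; electronic energies in the gas phase are used throughout.

For this step the calculation gives a reaction energy of -31.3 kcal/mol at M06-2X/def2-TZVP and of -31.9 kcal/mol at ωB97M-V/def2-TZVP, a shift of -0.6 kcal/mol.

For this class (54 counted steps), the same change of level shifts the reaction energy by -0.7 kcal/mol in the median, by -1.0 kcal/mol to -0.2 kcal/mol in eight of ten; this step, one of those counted, lies inside that span.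

For a further step of this class, take 0.7 kcal/mol off the value at M06-2X/def2-TZVP, and the result estimates that step's reaction energy at ωB97M-V/def2-TZVP; 0.5 kcal/mol is the margin (how far that span reaches from its median); it is the shift's spread that the margin measures: how near either level comes to the true value is another matter.

This step by the rule: -31.3 kcal/mol less 0.7 kcal/mol comes to -32.0 kcal/mol; the value computed at ωB97M-V/def2-TZVP is -31.9 kcal/mol; the difference, 0.1 kcal/mol, is inside the margin.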